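`O=[c:8]1[o:9][c:7](-c2ccccc2Cl)[n:2][s:4]1>>O=[C:8]=[O:9].Clc1ccccc1[C:7]#[N+:2][S-:4]`

`O=[c:8]1[o:9][c:7](-c2ccccn2)[n:2][s:4]1>>O=[C:8]=[O:9].c1ccc([C:7]#[N+:2][S-:4])nc1`

Read from left to right, both reactions drawn here are of one class: each is a loss of carbon dioxide from a 1,3,4-oxathiazol-2-one to a nitrile sulfide.

The one change between the two structures is the aryl group on C7. In the 2-chlorophenyl member that group is a benzene ring with a chlorine atom on the ring carbon next to the carbon attached to C7. In the 2-pyridyl member it is a pyridine ring whose nitrogen stands directly next to the carbon attached to C7, with no chlorine. The rest of the drawing is identical. Each reactant is built on a five-membered ring. Going round it: S4, C8, O9, C7, N2, and back to S4. C8 also carries a carbonyl oxygen outside the ring. As drawn, for both members, two bonds break, C7-O9 and S4-C8, and no bond forms. The changed group therefore sits directly on C7, an atom that loses a bond. It stays on C7 in the product. One product is carbon dioxide, made of C8, O9 and the carbonyl oxygen, with C8-O9 drawn as a double bond. The other is the nitrile sulfide: the aryl group on C7, C7-N2 drawn as a triple bond, a formal plus charge on N2 and a formal minus charge on the terminal S4.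

All barriers here come from one level, B3LYP-D3(BJ)/def2-SVP, in the gas phase; no structure is optimised anew for the other kind of energy: geometries and harmonic frequencies are those of B3LYP-D3(BJ)/def2-SVP; a gap is called only where it is larger than 1.0 kcal/mol; the two barriers have the same kind of zero: the reactant at its lowest located minimum; the free energies are for 298.15 K, each molecule taken as an ideal gas at 1 atm.

The 2-chlorophenyl member's barrier stands at 31.0 kcal/mol and the 2-pyridyl member's at 34.0 kcal/mol in electronic energy: the two lie 3.0 kcal/mol apart, and the 2-chlorophenyl member has the lower barrier.

In free energy one finds a barrier of 27.5 kcal/mol for the 2-chlorophenyl member and of 31.0 kcal/mol for the 2-pyridyl member; the 2-chlorophenyl member's is the lower by 3.5 kcal/mol.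

The change from electronic energy to free energy moves the 2-chlorophenyl member's barrier by -3.5 kcal/mol and the 2-pyridyl member's by -3.0 kcal/mol; the gap between the two, counted as the 2-pyridyl member's barrier less the 2-chlorophenyl member's, changes from +3.0 kcal/mol to +3.5 kcal/mol, by 0.5 kcal/mol.

Taking the counted pairs of the class together, 189 pairs of 157 reactions, a gap moves by 0.2 kcal/mol in the median where a barrier moves by 3.3 kcal/mol (sizes alone), and by 0.5 kcal/mol or less in eight pairs of ten; the order that is called in electronic energy, in 73 pairs, stands in free energy in 64, is turned round in none and is too close to call in 9; this pair is one of those counted.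

If a further pair of this class is in question, the gap in free energy is estimated as the gap in electronic energy, plus or minus 0.5 kcal/mol in eight cases of ten; the barriers themselves move at least twice as far: 3.3 kcal/mol in the median against 0.2 kcal/mol; these numbers leave aside how near the harmonic treatment comes to the truth.

This pair's own move of the gap, 0.5 kcal/mol, lies within the 0.5 kcal/mol that covers eight cases of ten; and the order stands: the lower barrier is the 2-chlorophenyl member's in electronic energy and in free energy.

How often such an estimate holds was counted on some computed cases of the class; for further cases it may hold less often.

Outside that comparison, on the same geometries, the more reliable ωB97M-V/def2-TZVP gives electronic barriers of 38.3 kcal/mol for the 2-chlorophenyl member and 41.8 kcal/mol for the 2-pyridyl member.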